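`C[C:1](C)=[N+:5]=[N-:6].CC(=O)[C:9](C)=[CH2:7]>>CC(=O)[C@:9]1(C)[C:1](C)(C)[N:5]=[N:6][CH2:7]1`

`C[C:1](C)=[N+:5]=[N-:6].C[C:9](C)=[CH2:7]>>C[C:1]1(C)[N:5]=[N:6][CH2:7][C:9]1(C)C`

Taken from left to right as drawn, the one reaction is a 1,3-dipolar cycloaddition of a diazo compound to an alkene and so is the other.

Same in both, the acetyl member and the methyl member: the left-hand side holds the diazo compound `C[C:1](C)=[N+:5]=[N-:6]`. C1 carries two methyl groups, N5 is the central nitrogen with the positive formal charge, and N6 is the terminal nitrogen with the negative one. Its partner on the left is an alkene whose double bond joins the methylene carbon C7 to C9, and C9 carries at least one methyl group in both members. The right-hand side is a single molecule in each case, with a ring of five atoms running C1, N5, N6, C7, C9 and back to C1.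

New on the right are two bonds, C1-C9 and N6-C7. No atom pair loses its bond altogether, as drawn: C1-N5 drops to a single bond, and so does C9-C7. The formal charges on N5 and N6 are gone.

The one changed group sits directly on C9, an atom whose bonds change, on both sides of the arrow. In the acetyl member it is an acetyl group, attached through its carbonyl carbon. In the methyl member it is a methyl group, which gives C9 two methyl groups.

Lower means further towards the negative; at 1.0 kcal/mol or less apart, two reaction energies are too close to call; either member's reaction energy is a difference between the separate, relaxed molecules of the two sides: right-hand side less left-hand side; gas phase and electronic energy are common to the four reaction energies; the same structures, those optimised at B3LYP-D3(BJ)/def2-SVP, are used at both levels.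

At B3LYP/def2-SVP the reaction energy of the acetyl member is -19.9 kcal/mol and that of the methyl member -21.7 kcal/mol, so that the methyl member lies 1.8 kcal/mol lower.

The acetyl member's reaction energy at B3LYP-D3(BJ)/def2-SVP amounts to -30.5 kcal/mol, the methyl member's to -31.2 kcal/mol, 0.7 kcal/mol from each other: no lower member is named.

On paper, the methyl member's reaction forwards and the acetyl member's backwards add up to an exchange, whose energy is the methyl member's reaction energy less the acetyl member's.

On going from B3LYP/def2-SVP to B3LYP-D3(BJ)/def2-SVP the reaction energy of the acetyl member shifts by -10.6 kcal/mol, the one of the methyl member by -9.5 kcal/mol; that takes the difference from -1.8 kcal/mol to -0.7 kcal/mol: a change of 1.1 kcal/mol.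

The count for this class covers 132 pairs built from 150 reactions: the median sizes are 6.6 kcal/mol for the shift of a reaction energy and 0.5 kcal/mol for the change of a difference; in eight pairs out of ten the change stays at 1.1 kcal/mol or less; a lower member is named at B3LYP/def2-SVP in 91 pairs; at B3LYP-D3(BJ)/def2-SVP that member stays lower in 80, gives way in none, and the call is too close in 11; that count includes this pair.

In the case of one more pair from this class, no correction is applied: the difference at B3LYP/def2-SVP is taken over at B3LYP-D3(BJ)/def2-SVP, and eight times out of ten that misses by 1.1 kcal/mol or less; of the 91 ranked pairs the ranking survives in 80; one reaction energy alone shifts by 6.6 kcal/mol in the median, at least double the 0.5 kcal/mol of a difference; whether either level is right in itself, these counts do not say.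

Carried over unchanged, this pair's difference would be off by 1.1 kcal/mol, within the 1.1 kcal/mol allowed; at B3LYP/def2-SVP the lower reaction energy belongs to the methyl member; at B3LYP-D3(BJ)/def2-SVP the call is too close.

How often such an estimate holds was counted on some computed cases of the class; for further cases it may hold less often.

On the same geometries the more reliable ωB97M-V/def2-TZVP gives reaction energies of -38.4 kcal/mol for the acetyl member and -39.2 kcal/mol for the methyl member.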